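The bonds at stake in `C/C(c1ccncc1)=[C:7]1\[CH2:3][C:1](=O)[O:9]1>>CC(c1ccncc1)=[C:7]=[O:9].O=[C:1]=[CH2:3]` are C3-C7 and C1-O9, and both of them break, while no new bond joins atoms that were apart. The starting molecule is a beta-lactone, with a four-membered ring of C1, C3, C7 and O9. C1 is the carbonyl carbon of the lactone, with its carbonyl oxygen outside the ring, and it is joined to O9 on one side and to C3 on the other. C3 is a ring methylene carrying two hydrogens and no other group. C7 is the ring carbon joined to both O9 and C3, and it carries a double bond to a carbon outside the ring. That outer carbon bears a methyl group and a pyridine ring, attached through the pyridine carbon opposite the nitrogen. The four-membered ring comes apart into two ketenes. C3-C1 rises to a double bond, which gives the plain ketene with a methylene end at C3. O9-C7 rises to a double bond, and in the other ketene C7 carries two double bonds, one to O9 and one to the outer carbon.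

54 reactions that we have computed ourselves make up a card (a summary in numbers, counted over reactions of one class) of this reaction's class: each is, as drawn, a [2+2] cycloreversion of a 4-alkylidene beta-lactone to two ketenes; they all start from a beta-lactone with no group at position 3 and an exocyclic double bond at position 4 whose outer carbon bears either one group or methyl and a second group, a 4-isopropylidene beta-lactone with one group at position 3, or a 4-methylene beta-lactone with methyl and a second group at position 3. All energies here are electronic, at ωB97M-V/def2-TZVP//B3LYP-D3(BJ)/def2-SVP in the gas phase, and a barrier is measured from the minimum at the reactant end of the path. Eight of ten barriers of the card lie between 45.1 kcal/mol and 54.1 kcal/mol; the median is 49.7 kcal/mol. Tried on its own members, each left out in turn, the median of the others misses the calculated barrier by 2.6 kcal/mol on the mean; 52% of these estimates lie within two kcal/mol. For this reaction the estimate, the median of the other members, is 49.7 kcal/mol. This reaction's barrier from the calculation itself is 48.8 kcal/mol. The range of eight in ten of the card's barriers has this one inside it. The estimate is 0.9 kcal/mol too high; this miss is smaller than the card's mean error, 2.6 kcal/mol. At the saddle point, for C3-C7 the card's middle eight tenths run from 1.61 Å to 1.77 Å, the card's estimate is 1.65 Å, the calculated length 1.65 Å; for C1-O9 the card's middle eight tenths run from 2.32 Å to 2.46 Å, the card's estimate is 2.41 Å, the calculated length 2.42 Å.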